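`N#CC[C@H:6]1[CH2:7][O:2][C:3]1=O>>N#CC[CH:6]=[CH2:7].O=[C:3]=[O:2]`

`O=[C:3]1[O:2][CH2:7][C@@H:6]1c1ncco1>>O=[C:3]=[O:2].c1coc([CH:6]=[CH2:7])n1`

Taken from left to right as drawn, each of the two reactions is a loss of carbon dioxide from a beta-lactone ([2+2] cycloreversion to an alkene).

Both members share one core: the left-hand side is a single molecule, a beta-lactone with a four-membered ring. That ring runs from the carbonyl carbon C3 through O2 to the methylene carbon C7, on to C6 and back to C3. The right-hand side of each reaction holds two molecules: carbon dioxide, built from C3, O2 and the carbonyl oxygen, and an alkene, built from C6 and C7. C6-C3 and C7-O2 break, and neither bond exists on the right-hand side. C6-C7 rises to a double bond, the one of the alkene, and O2-C3 rises to a double bond within carbon dioxide. The one group that is changed is the substituent on C6. In the cyanomethyl member it is bound through its methylene carbon, which carries the cyano group. In the oxazol-2-yl member it is an oxazole ring, bound through the ring carbon between its nitrogen and its oxygen. On the left-hand side each group sits on C6, an atom whose bonds change, next to C3 and C7. On the right-hand side it stands on the alkene carbon C6, beside the methylene end C7.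

The four reaction energies are electronic energies, computed for the gas phase; reaction energies are ranked with their signs, the more negative being the lower, and not ranked at 1.0 kcal/mol or less apart; both reaction energies are defined alike: the difference between the separate, relaxed molecules of the two sides, with the left-hand side subtracted; the same structures, those optimised at B3LYP-D3(BJ)/def2-SVP, are used at both levels.

For the reaction energy at B3LYP-D3(BJ)/def2-SVP the calculation returns -11.9 kcal/mol for the cyanomethyl member and -15.5 kcal/mol for the oxazol-2-yl member; the difference comes to 3.6 kcal/mol, and the lower value belongs to the oxazol-2-yl member.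

The cyanomethyl member's reaction energy at ωB97M-V/def2-TZVP amounts to -11.7 kcal/mol, the oxazol-2-yl member's to -14.0 kcal/mol; the oxazol-2-yl member's reaction energy is the lower of the two, by 2.3 kcal/mol.

Run the oxazol-2-yl member's reaction forwards and the cyanomethyl member's backwards, on paper: the energy of that exchange is the oxazol-2-yl member's reaction energy less the cyanomethyl member's.

On going from B3LYP-D3(BJ)/def2-SVP to ωB97M-V/def2-TZVP the reaction energy of the cyanomethyl member shifts by +0.2 kcal/mol, the one of the oxazol-2-yl member by +1.5 kcal/mol; the difference was -3.6 kcal/mol and becomes -2.3 kcal/mol: a change of 1.3 kcal/mol.

For this class the count runs over 196 pairs, which draw on 106 reactions: this change of level shifts a reaction energy by 1.2 kcal/mol and the difference within a pair by 0.5 kcal/mol, median sizes; in eight pairs out of ten the difference changes by at most 0.9 kcal/mol; a lower member is named at B3LYP-D3(BJ)/def2-SVP in 140 pairs; at ωB97M-V/def2-TZVP that member stays lower in 132, gives way in none, and the call is too close in 8; the pairs counted for the class include this pair.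

On a further pair from this class, carry the difference at B3LYP-D3(BJ)/def2-SVP over unchanged; eight times out of ten the difference at ωB97M-V/def2-TZVP lies within 0.9 kcal/mol of that; the ranking is kept in 132 of 140 ranked pairs; one reaction energy alone shifts by 1.2 kcal/mol in the median, at least double the 0.5 kcal/mol of a difference; agreement between the two settings is counted; the accuracy of either level is a separate matter.

This pair: a change of 1.3 kcal/mol in the difference, outside the 0.9 kcal/mol that covers eight pairs in ten; at B3LYP-D3(BJ)/def2-SVP as at ωB97M-V/def2-TZVP, the lower reaction energy belongs to the oxazol-2-yl member.

How often such an estimate holds was counted on some computed cases of the class; for further cases it may hold less often.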